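A formyl group, an imine and a terminal methylene stand at the reacting atoms of this step: `[H]/N=[C:9](\[CH:5]=O)[C:8](CN)=[CH2:4]>>N=[C:9]=[C:8](CN)[CH2:4][CH:5]=O`.

The steps of its class are taken from two public data sets and computed anew: those in which the same pattern of bonds between the same elements forms, breaks and changes in order.

What does each reacting atom bear in the reactant? C9 is the imine carbon. It has a double bond to a nitrogen, and that nitrogen carries one hydrogen. Its other two neighbours are both carbons, C5 and C8. C5 is the carbon of the formyl group, with a double bond to oxygen and one hydrogen. C8 is an alkene carbon that bears an aminomethyl group, and its double bond runs to C4. C4 is the methylene end of that double bond and carries two hydrogens. The reactant is a single neutral open-chain molecule, and the product is an isomer of it.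

Which bonds change? The formyl group moves from C9 to C4: C9-C5 breaks and C5-C4 forms. In the same step, C8-C4 drops to a single bond and C9-C8 rises to a double bond. That makes one bond formed, one broken and two changed in order.

Which groups stay in place? The aminomethyl group stays on C8, the hydrogen stays on the nitrogen, and the carbon-oxygen and carbon-nitrogen double bonds stand as drawn on both sides.

What shape do the reacting atoms take at the saddle point? There, C4, C5, C9 and C8 form a ring of four atoms.

What is new in the product? `N=[C:9]=[C:8](CN)[CH2:4][CH:5]=O` is a ketenimine: C9 now stands between two double bonds, one to nitrogen and one to C8. C4 is now a methylene that links C8 to the formyl carbon C5.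

On geometries from B3LYP-D3(BJ)/def2-SVP throughout: electronic energies in the gas phase, with barriers from the minimum at the reactant end of the path.

From B3LYP/def2-SVP to B3LYP-D3(BJ)/def2-SVP this step's barrier goes from 61.3 kcal/mol to 61.6 kcal/mol: by +0.3 kcal/mol.

For that change the class's median is -0.4 kcal/mol over 808 steps computed alike; eight of ten lie between -1.4 kcal/mol and +0.4 kcal/mol; this step lies inside that span.

A small median move, -0.4 kcal/mol: what counts on a next step of this class computed alike is the allowance, 1.0 kcal/mol around the barrier at B3LYP/def2-SVP with the median added: it held in eight of ten or more of these steps.

This step's own sum, 60.9 kcal/mol, misses its barrier at B3LYP-D3(BJ)/def2-SVP by 0.7 kcal/mol: within the allowance; taken as it is, the barrier at B3LYP/def2-SVP misses that at B3LYP-D3(BJ)/def2-SVP by 0.3 kcal/mol; this step is one of the 808 steps counted.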